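`N#Cc1cccc([C@@H:3]([CH3:5])[O:1][CH:7]=[O:6])c1`

Carbon C3 carries a benzene ring with a meta cyano group, the methyl carbon C5 and the formate oxygen O1. O1 is joined to C7, which bears the carbonyl oxygen O6. The step as drawn is `N#Cc1cccc([C@@H:3]([CH3:5])[O:1][CH:7]=[O:6])c1>>N#Cc1cccc([CH:3]=[CH2:5])c1.[O:1]=[CH:7][OH:6]`.

As drawn, from left to right, this step is an ester pyrolysis (syn elimination of an acid from a carboxylic or carbonic ester).

Which bonds must change? H5-O6 forms, H5-C5 breaks and C3-O1 breaks. C5-C3 rises to a double bond, O1-C7 rises to a double bond and C7-O6 drops to a single bond. The reacting atoms form a ring of six atoms at the transition state.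

What should one look for from the structures alone? The forecaster reasoned that the benzylic centre at C3 would stabilise developing positive character. It reasoned that this would put the barrier below that of a plain secondary alkyl ester. The meta cyano group was expected to counteract that benefit slightly. The forecaster judged that trading a carbon-oxygen bond and a carbon-hydrogen bond for a carbon-carbon pi bond and an oxygen-hydrogen bond would leave the products above the reactant in electronic energy.

How high is the barrier? Now to the calculation: what follows is electronic energy at ωB97M-V/def2-TZVP on geometries from B3LYP-D3(BJ)/def2-SVP in the gas phase wherever nothing else is named, with each barrier counted from the reactant at its lowest located minimum. The climb comes out as a barrier in electronic energy above the reactant at its lowest located minimum at ωB97M-V/def2-TZVP//B3LYP-D3(BJ)/def2-SVP in the gas phase that comes to 50.6 kcal/mol. The blind forecast of 42.0 kcal/mol for the barrier in electronic energy above the reactant at its lowest located minimum at ωB97M-V/def2-TZVP//B3LYP-D3(BJ)/def2-SVP in the gas phase was 8.6 kcal/mol too low.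

What happens when the kind of energy changes? The first correction brings a barrier in electronic energy with zero-point energy above the reactant at its lowest located minimum at ωB97M-V/def2-TZVP//B3LYP-D3(BJ)/def2-SVP in the gas phase that comes to 46.2 kcal/mol. Next stands a barrier in enthalpy above the reactant at its lowest located minimum at ωB97M-V/def2-TZVP//B3LYP-D3(BJ)/def2-SVP in the gas phase that comes to 46.2 kcal/mol. The thermal ladder goes on to a barrier in free energy (harmonic, 1 atm) above the reactant at its lowest located minimum at ωB97M-V/def2-TZVP//B3LYP-D3(BJ)/def2-SVP in the gas phase that comes to 45.7 kcal/mol. Its next rung is a barrier in free energy (low modes after Grimme, 1 atm) above the reactant at its lowest located minimum at ωB97M-V/def2-TZVP//B3LYP-D3(BJ)/def2-SVP in the gas phase that comes to 46.0 kcal/mol.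

A standard state fixes the pressure or concentration at which every species is counted in a free energy, and for dissolved species that reference is a fixed concentration. On that footing the calculation has a barrier in free energy (harmonic, 1 M) above the reactant at its lowest located minimum at ωB97M-V/def2-TZVP//B3LYP-D3(BJ)/def2-SVP in the gas phase that comes to 45.7 kcal/mol. Beside it stands a barrier in free energy (low modes after Grimme, 1 M) above the reactant at its lowest located minimum at ωB97M-V/def2-TZVP//B3LYP-D3(BJ)/def2-SVP in the gas phase that comes to 46.0 kcal/mol.

From where else can the count start? The path has a starting point of its own, and from there the climb is a barrier in electronic energy above the minimum at the reactant end of the path at ωB97M-V/def2-TZVP//B3LYP-D3(BJ)/def2-SVP in the gas phase that comes to 47.7 kcal/mol.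

Where does the step lead? The path shows a 9.1 kcal/mol reaction energy in electronic energy between the minima at the two ends of the path at B3LYP-D3(BJ)/def2-SVP in the gas phase. It also shows a 9.8 kcal/mol reaction energy in electronic energy between the minima at the two ends of the path at ωB97M-V/def2-TZVP//B3LYP-D3(BJ)/def2-SVP in the gas phase. The step closes with an 18.2 kcal/mol reaction energy in electronic energy between the separate, relaxed molecules of the two sides at ωB97M-V/def2-TZVP//B3LYP-D3(BJ)/def2-SVP in the gas phase. The blind forecast of 10.0 kcal/mol for the reaction energy in electronic energy between the separate, relaxed molecules of the two sides at ωB97M-V/def2-TZVP//B3LYP-D3(BJ)/def2-SVP in the gas phase was 8.2 kcal/mol too low.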